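`C[C@H:7]1[O:4][CH:9]=[C:5]1Oc1ccccc1`

In the reactant, C7 carries a methyl group and a hydrogen and is the stereocentre of the molecule, C5 carries a phenoxy group, and C9 carries a hydrogen. The reaction as drawn is `C[C@H:7]1[O:4][CH:9]=[C:5]1Oc1ccccc1>>C/[CH:7]=[C:5](\Oc1ccccc1)[CH:9]=[O:4]`. As drawn, from left to right, this step is a four-electron ring opening of a 2H-oxete. The reactant is a four-membered ring of O4, C9, C5 and C7, with a double bond between C9 and C5, and with O4 joined to both C7 and C9. In the step, O4-C7 breaks and the four-membered ring is lost. O4-C9 rises to a double bond, C5-C7 rises to a double bond, and C9-C5 drops to a single bond. The product is an open-chain unsaturated aldehyde: C9 is the aldehyde carbon, bearing its hydrogen and the new double bond to O4, and C7 bears the methyl group, a hydrogen and the new double bond to C5, where the phenoxy group stands. Across that new double bond, the methyl group and the phenoxy group are drawn cis. Electronic energies in the gas phase, barriers from the reactant at its lowest located minimum; both levels on geometries from B3LYP-D3(BJ)/def2-SVP. At B3LYP-D3(BJ)/def2-SVP this step's barrier is 23.5 kcal/mol, at ωB97M-V/def2-TZVP 26.3 kcal/mol: a move by +2.8 kcal/mol. Eight of ten of the 233 steps of its class computed alike show a move between +2.5 kcal/mol and +4.6 kcal/mol, with a median of +3.4 kcal/mol: this step lies inside that span. Add the class's median to a barrier at B3LYP-D3(BJ)/def2-SVP: in eight of ten or more of these steps the sum lay within 1.2 kcal/mol of the barrier at ωB97M-V/def2-TZVP; on a next step of the class allow for as much. With nothing added this step's barriers at B3LYP-D3(BJ)/def2-SVP and at ωB97M-V/def2-TZVP lie 2.8 kcal/mol apart; adding the median gives 26.9 kcal/mol and leaves 0.6 kcal/mol: within the allowance. This step is itself among the 233 steps counted.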